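Let us begin with what sits on and next to the reacting atoms, using the isopropoxy member as our drawing: `C/[CH:6]=[CH:5]/[CH:9]=[CH2:3].CC(C)OC[CH:8]=[O:4]>>CC(C)OC[C@H:8]1[CH2:3][CH:9]=[CH:5][C@H:6](C)[O:4]1`. The diene `[CH2:3]=[CH:9]/[CH:5]=[CH:6]/C` has a bare methylene end at C3 and a methyl group on C6 at the other end, with C9 and C5 between them. The aldehyde has O4 on C8, and C8 carries one hydrogen and a methylene group. That methylene group holds the substituent.

What must change? Two bonds form in the same step, C3-C8 and C6-O4. C8-O4 drops to a single bond. C3-C9 and C5-C6 each drop to a single bond as well, and C9-C5 rises to a double bond. At the transition state the reacting atoms form a ring of six atoms: C3, C9, C5, C6, O4 and C8. The product is a six-membered ring with O4 in it, and the methyl group and the substituted methylene group stand on the two ring carbons that flank O4.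

Every member has this same diene and this same aldehyde carbon. What differs sits one atom away from C8, on the methylene group. The isopropoxy member uses `CC(C)OCC=O`, the fluoro member `O=CCF`, the methoxycarbonyloxy member `COC(=O)OCC=O` and the ethoxy member `CCOCC=O`. Let us sort them as drawn. The fluoro member puts fluorine on that methylene, and the other three put oxygen there. Among those three, the oxygen of the ethoxy and isopropoxy groups carries a plain carbon chain, branched in the isopropoxy case. The oxygen of the methoxycarbonyloxy group carries a carbonyl carbon.

Before any numbers, what would one expect from these drawings alone? The forecaster reasoned that the diene would supply electrons and that the aldehyde would accept them. It reasoned that any group pulling electron density from the carbon-oxygen double bond should bring the barrier down. The forecaster judged that the fluoro group would be the strongest inductive acceptor of the four and that the fluoro member would have the lowest barrier. The forecaster thought that the carbonyl of the methoxycarbonyloxy group would draw off its oxygen lone pairs and that this member would come second. The two alkoxy groups were expected to withdraw least of all. The forecaster argued that the isopropoxy group would release slightly more electrons than the ethoxy group and that its branches would hinder the approach of the diene. The isopropoxy member was therefore expected to come last, just above the ethoxy member.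

Now we need energies. Energies are given in electronic energy at ωB97M-V/def2-TZVP//B3LYP-D3(BJ)/def2-SVP in the gas phase and a barrier is counted from the separated molecules, unless something else is named. Each member's transition state is the exo one; the endo paths are not compared here. Turning to the four barriers, the blind forecast that the barriers would rise in the order the fluoro member, the methoxycarbonyloxy member, the ethoxy member and the isopropoxy member does not hold: in rising order of the barrier in electronic energy above the separated molecules at ωB97M-V/def2-TZVP//B3LYP-D3(BJ)/def2-SVP in the gas phase: the fluoro member, 20.6 kcal/mol, and the isopropoxy member, 20.7 kcal/mol, and the methoxycarbonyloxy member, 20.8 kcal/mol, about the same; the ethoxy member, 22.5 kcal/mol. Across the series the calculation has a range of 1.9 kcal/mol between the lowest and the highest value of the barrier in electronic energy above the separated molecules at ωB97M-V/def2-TZVP//B3LYP-D3(BJ)/def2-SVP in the gas phase in the series. Beside it on the board we write a range of 1.5 kcal/mol between the lowest and the highest value of the barrier in electronic energy above the separated molecules at B3LYP-D3(BJ)/def2-SVP in the gas phase in the series.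

Which other quantity changes from member to member? Let us take the reaction energy. Here we write a reaction energy for the isopropoxy member of -29.1 kcal/mol in electronic energy between the separate, relaxed molecules of the two sides at ωB97M-V/def2-TZVP//B3LYP-D3(BJ)/def2-SVP in the gas phase. Next on the board is a reaction energy for the fluoro member of -30.2 kcal/mol in electronic energy between the separate, relaxed molecules of the two sides at ωB97M-V/def2-TZVP//B3LYP-D3(BJ)/def2-SVP in the gas phase. Then we note a reaction energy for the methoxycarbonyloxy member of -29.3 kcal/mol in electronic energy between the separate, relaxed molecules of the two sides at ωB97M-V/def2-TZVP//B3LYP-D3(BJ)/def2-SVP in the gas phase. The fourth entry is a reaction energy for the ethoxy member of -27.3 kcal/mol in electronic energy between the separate, relaxed molecules of the two sides at ωB97M-V/def2-TZVP//B3LYP-D3(BJ)/def2-SVP in the gas phase.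

Now we look at the saddle points themselves, and one convention comes in here: the bond orders are of Wiberg's kind, in the IAO basis, at B3LYP-D3(BJ)/def2-SVP. What do the two new bonds look like in each optimised structure? We mark C3-C8 at 2.00 Å and C6-O4 at 2.11 Å at the transition state of the isopropoxy member, along with C3-C8 at 2.01 Å and C6-O4 at 2.11 Å at the transition state of the fluoro member. The other two entries are C3-C8 at 2.02 Å and C6-O4 at 2.09 Å at the transition state of the methoxycarbonyloxy member and C3-C8 at 2.01 Å and C6-O4 at 2.10 Å at the transition state of the ethoxy member. At the transition state of the isopropoxy member, C6-O4 is less advanced than C3-C8, and at the transition state of the fluoro member, C3-C8 is further along than C6-O4.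

How far have the forming bonds come in bond order? On average the two forming bonds stand at 41% of their change in bond order at the transition state of the isopropoxy member, and on average the two forming bonds stand at 39% of their change in bond order at the transition state of the fluoro member. On average the two forming bonds stand at 41% of their change in bond order at the transition state of the methoxycarbonyloxy member, and on average the two forming bonds stand at 41% of their change in bond order at the transition state of the ethoxy member.

How evenly do the two bonds change? We write down a synchronicity of 0.78 at the transition state of the isopropoxy member and a synchronicity of 0.79 at the transition state of the fluoro member. Alongside them stand a synchronicity of 0.80 at the transition state of the methoxycarbonyloxy member and a synchronicity of 0.79 at the transition state of the ethoxy member.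

Where does each saddle point stand along its path? The transition state of the fluoro member is early, and the transition state of the isopropoxy member is central. The transition state of the methoxycarbonyloxy member is central, and the transition state of the ethoxy member is central.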